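`C[C:7]([CH3:9])=[C:5](C)[C:3](c1ccc(Br)cc1)=[O:6]`

At the reactant end of the path, H9 is one of three hydrogens on the methyl carbon C9, and O6 is the carbonyl oxygen on C3. C9 is attached to C7, C7 is double-bonded to C5, and C5 is joined to C3, which also bears the para-bromophenyl ring. C7 carries a further methyl group, and C5 carries one as well. The chain from C9 to O6 runs through C7, C5 and C3. The reaction as drawn is `C[C:7]([CH3:9])=[C:5](C)[C:3](c1ccc(Br)cc1)=[O:6]>>C[C:7](=[CH2:9])/[C:5](C)=[C:3](/c1ccc(Br)cc1)[OH:6]`. The step drawn here, read from left to right, is a [1,5] sigmatropic shift of hydrogen from a methyl group, cis to the carbonyl group, to the oxygen of an enone or enal, giving a dienol.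

One bond forms and one breaks in the drawing: H9-C9 breaks and H9-O6 forms, which moves H9 from carbon to oxygen. Along the chain the drawn double bonds shift as well: C9-C7 rises to a double bond, C7-C5 drops to a single bond, C5-C3 rises to a double bond and C3-O6 drops to a single bond. On the right-hand side, O6 carries the former H9 as a hydroxyl group, C9 is a terminal methylene carbon, and C3 still bears the ring. The para-bromophenyl ring and the two remaining methyl groups stand outside these drawn changes.

Unless something else is named, an energy here is an electronic energy at B3LYP-D3(BJ)/def2-SVP in the gas phase and a barrier is counted from the minimum at the reactant end of the path. Charges are IAO charges and bond orders are Wiberg bond orders in the IAO basis.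

Where do H9, O6 and C9 stand at a point on the climb? At 8% of the stretch of the path in which the bonds change, the electronic energy at B3LYP-D3(BJ)/def2-SVP in the gas phase is 11.3 kcal/mol above the minimum at the reactant end of the path, with H9-O6 at 1.79 Å (bond order 0.05), H9-C9 at 1.10 Å (0.87).

Where does the transition state lie? The transition state is reached at 45% of the stretch of the path in which the bonds change. Is that position early, central or late by the bond orders? Early or late is judged here by the bond orders: on average the two forming and breaking bonds have come 54% of their way at the transition state (early under 40%, late over 60%), which makes it central; the place on the way, in per cent of the stretch, is a second measure.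

How high is the transition state above the reactant end? The climb comes out as a barrier of 27.9 kcal/mol at B3LYP-D3(BJ)/def2-SVP in the gas phase, in electronic energy, above the minimum at the reactant end of the path. Beside it stands a barrier of 31.8 kcal/mol at ωB97M-V/def2-TZVP//B3LYP-D3(BJ)/def2-SVP in the gas phase, in electronic energy, above the minimum at the reactant end of the path.

And where do H9, O6 and C9 stand past the transition state? At 98% of the stretch of the path in which the bonds change, the electronic energy at B3LYP-D3(BJ)/def2-SVP in the gas phase is 16.0 kcal/mol above the minimum at the reactant end of the path, with H9-O6 at 0.98 Å (bond order 0.76), H9-C9 at 1.86 Å (0.07). At 98% of that stretch the path is not yet at its end: the energy there lies 4.7 kcal/mol above the minimum at the product end of the path. The calculation finds a reaction energy of 11.3 kcal/mol at B3LYP-D3(BJ)/def2-SVP in the gas phase, in electronic energy, between the minima at the two ends of the path.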